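Looking at `O=[C:6]=[CH:5]Br.C1CO[CH:1]=[CH:3]C1>>O=[C:6]1[C@H:5](Br)[C@@H:1]2OCCC[C@H:3]12`, I read the groups at the reacting atoms straight off the drawing: C5 carries a bromine and a hydrogen, C6 carries the carbonyl oxygen, C1 carries the ring oxygen and a hydrogen, and C3 carries a ring methylene and a hydrogen. As drawn, from left to right, this step is a [2+2] cycloaddition of a ketene with an alkene to a cyclobutanone. The left side has two molecules. The ketene `O=[C:6]=[CH:5]Br` is an open chain, with C6 double-bonded to the oxygen on one side and to C5 on the other. The alkene `C1CO[CH:1]=[CH:3]C1` is a six-membered ring made of one oxygen, three methylene groups and the double bond between C1 and C3. The right side is one molecule, `O=[C:6]1[C@H:5](Br)[C@@H:1]2OCCC[C@H:3]12`, a four-membered ketone ring of C6, C5, C1 and C3, fused to the six-membered ring along C1-C3. Two bonds are new: C5-C1 forms, joining the bromine-bearing carbon to the carbon next to the ring oxygen, and C6-C3 forms, joining the carbonyl carbon to the other alkene carbon. No bond breaks outright. C5-C6 drops to a single bond, and C3-C1 drops to a single bond. In the product, C5, C1 and C3 are each drawn as stereocentres.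

Both levels are run on one set of geometries, from B3LYP-D3(BJ)/def2-SVP; electronic energies in the gas phase are used throughout; reaction energies are differences between the separate, relaxed molecules of the two sides. This step's reaction energy reads -29.0 kcal/mol at B3LYP-D3(BJ)/def2-SVP and -22.6 kcal/mol at B3LYP-D3(BJ)/def2-TZVP; that is a shift of +6.4 kcal/mol. For this class (85 counted steps), shifts run from +5.6 kcal/mol to +7.1 kcal/mol in eight cases of ten, with a median of +6.3 kcal/mol; this step is among those counted and lies inside that span. As to a further step of the class, add 6.3 kcal/mol to its reaction energy at B3LYP-D3(BJ)/def2-SVP to estimate the one at B3LYP-D3(BJ)/def2-TZVP, allowing 0.8 kcal/mol, as far as that span reaches from the median; that margin is on the change of level alone. For this step the rule yields -29.0 kcal/mol plus 6.3 kcal/mol, that is -22.7 kcal/mol, against -22.6 kcal/mol at B3LYP-D3(BJ)/def2-TZVP, a gap of 0.1 kcal/mol, inside the margin. This step's reaction energy is better taken from ωB97M-V/def2-TZVP, which on the same geometries gives -29.7 kcal/mol.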